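The reactant `C[C:6]1=[C:9](c2ccco2)[CH2:1][S:7](=O)(=O)[CH2:5]1` is a five-membered ring that holds a sulfur atom bearing two oxygens. That sulfur, S7, is bonded to two methylene carbons, C1 and C5. C5 is joined to C6, which bears a methyl group, and C1 is joined to C9, which bears a furyl ring. C6 and C9 are linked by the ring's drawn double bond. The products are `[CH2:5]=[C:6](C)[C:9](=[CH2:1])c1ccco1` and `O=[S:7]=O`. C1-S7 and C5-S7 break, C1-C9 and C6-C5 rise to a double bond, and C9-C6 drops to a single bond.

The forecaster pictured a concerted cheletropic loss of sulfur dioxide, a retro-cycloaddition with one sulfur atom departing. It expected the furyl ring to extend conjugation across the forming diene and to lower the barrier. The methyl group was thought to add a small further stabilisation at C6. The forecaster reasoned that the carbon-sulfur bonds would have to stretch a good deal before pericyclic stabilisation set in. For the overall energy, it reasoned that two carbon-sulfur single bonds would be traded for a second carbon-carbon double bond and a very stable sulfur dioxide molecule. It expected the step to be exothermic, helped by the gain of a conjugated diene.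

For the numbers that come next, the level is ωB97M-V/def2-TZVP//B3LYP-D3(BJ)/def2-SVP in the gas phase and the energies are given in electronic energy, unless something else is named; a barrier is counted from the reactant at its lowest located minimum. The calculation finds a barrier in electronic energy above the reactant at its lowest located minimum at ωB97M-V/def2-TZVP//B3LYP-D3(BJ)/def2-SVP in the gas phase that comes to 37.3 kcal/mol. The blind forecast of 33.0 kcal/mol for the barrier in electronic energy above the reactant at its lowest located minimum at ωB97M-V/def2-TZVP//B3LYP-D3(BJ)/def2-SVP in the gas phase was 4.3 kcal/mol too low. Between the two sides of the equation stands a reaction energy of 20.4 kcal/mol in electronic energy between the separate, relaxed molecules of the two sides at ωB97M-V/def2-TZVP//B3LYP-D3(BJ)/def2-SVP in the gas phase. The blind forecast of -8.0 kcal/mol for the reaction energy in electronic energy between the separate, relaxed molecules of the two sides at ωB97M-V/def2-TZVP//B3LYP-D3(BJ)/def2-SVP in the gas phase was 28.4 kcal/mol too low.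

The same saddle point can be quoted in other kinds of energy. The first move away from the bare number brings a barrier in electronic energy with zero-point energy above the reactant at its lowest located minimum at ωB97M-V/def2-TZVP//B3LYP-D3(BJ)/def2-SVP in the gas phase that comes to 35.7 kcal/mol. Next comes a barrier in enthalpy above the reactant at its lowest located minimum at ωB97M-V/def2-TZVP//B3LYP-D3(BJ)/def2-SVP in the gas phase that comes to 35.7 kcal/mol. The free energy of activation is the difference in Gibbs free energy between the saddle point and the reactant, the quantity that enters the rate of a step. In that kind of energy the calculation has a barrier in free energy (harmonic, 1 atm) above the reactant at its lowest located minimum at ωB97M-V/def2-TZVP//B3LYP-D3(BJ)/def2-SVP in the gas phase that comes to 35.6 kcal/mol. The treatment of the low modes brings a barrier in free energy (low modes after Grimme, 1 atm) above the reactant at its lowest located minimum at ωB97M-V/def2-TZVP//B3LYP-D3(BJ)/def2-SVP in the gas phase that comes to 35.6 kcal/mol. The standard state is the remaining choice, with a barrier in free energy (harmonic, 1 M) above the reactant at its lowest located minimum at ωB97M-V/def2-TZVP//B3LYP-D3(BJ)/def2-SVP in the gas phase that comes to 35.6 kcal/mol and a barrier in free energy (low modes after Grimme, 1 M) above the reactant at its lowest located minimum at ωB97M-V/def2-TZVP//B3LYP-D3(BJ)/def2-SVP in the gas phase that comes to 35.6 kcal/mol.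

On the level of theory, keeping the structures of the saddle point and of the minima on both sides as B3LYP-D3(BJ)/def2-SVP gave them, the barrier in electronic energy above the reactant at its lowest located minimum in the gas phase is 22.2 kcal/mol at B3LYP-D3(BJ)/def2-SVP, 30.0 kcal/mol at PBE0-D3(BJ)/def2-SVP, 35.3 kcal/mol at PBE0-D3(BJ)/def2-TZVP, 32.5 kcal/mol at ωB97X-D/6-311+G(d,p) and 37.3 kcal/mol at ωB97M-V/def2-TZVP. Taking the shifts one at a time, set against B3LYP-D3(BJ)/def2-SVP, PBE0-D3(BJ)/def2-SVP//B3LYP-D3(BJ)/def2-SVP raises the barrier, counted from the reactant at its lowest located minimum, by 7.9 kcal/mol, both in electronic energy in the gas phase. Next, set against B3LYP-D3(BJ)/def2-SVP, PBE0-D3(BJ)/def2-TZVP//B3LYP-D3(BJ)/def2-SVP raises the barrier, counted from the reactant at its lowest located minimum, by 13.1 kcal/mol, both in electronic energy in the gas phase. The third comparison is this: set against B3LYP-D3(BJ)/def2-SVP, ωB97X-D/6-311+G(d,p)//B3LYP-D3(BJ)/def2-SVP raises the barrier, counted from the reactant at its lowest located minimum, by 10.3 kcal/mol, both in electronic energy in the gas phase.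

Solvent comes last. Going from the gas phase to a conductor-like polarizable continuum model of acetonitrile at B3LYP-D3(BJ)/def2-SVP, in electronic energy, moves the barrier, counted from the reactant at its lowest located minimum, by 0.4 kcal/mol, which counts as about the same, and going from the gas phase to the SMD (solvation model based on density) continuum model of acetonitrile at B3LYP-D3(BJ)/def2-SVP, in electronic energy, moves the barrier, counted from the reactant at its lowest located minimum, by 0.8 kcal/mol, which counts as about the same. For the second solvent, going from the gas phase to a conductor-like polarizable continuum model of toluene at B3LYP-D3(BJ)/def2-SVP, in electronic energy, moves the barrier, counted from the reactant at its lowest located minimum, by 0.4 kcal/mol, which counts as about the same, and going from the gas phase to the SMD (solvation model based on density) continuum model of toluene at B3LYP-D3(BJ)/def2-SVP, in electronic energy, moves the barrier, counted from the reactant at its lowest located minimum, by 0.7 kcal/mol, which counts as about the same.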